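Which groups sit on or next to the reacting atoms in `ClC(Cl)(Cl)[C:8]([O:9][C@H:6](Cc1ccccc1)[CH:7]=[CH2:3])=[NH:4]>>ClC(Cl)(Cl)[C:8](=[O:9])[NH:4][CH2:3]/[CH:7]=[CH:6]\Cc1ccccc1`? C8 bears a trichloromethyl group and is joined to O9 by a single bond and to N4 by a double bond. N4 carries one hydrogen. O9 links C8 to C6. C6 is a stereocentre bearing a hydrogen, a benzyl group and a vinyl group, whose inner carbon is C7 and whose terminal methylene carbon is C3.

The step drawn here, read from left to right, is a [3,3]-sigmatropic rearrangement of an allylic imidate to an amide (the Overman type).

What is the starting molecule? The reactant `[CH2:3]=[CH:7][C@@H:6](Cc1ccccc1)[O:9][C:8](=[NH:4])C(Cl)(Cl)Cl` is an allylic imidate, with the phenyl ring of its benzyl group standing apart from the reacting atoms, one methylene carbon away from C6.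

Which bonds change? One bond forms: N4-C3 joins the nitrogen to the terminal carbon of the vinyl group. One bond breaks: O9-C6, the link between the oxygen and the carbon bearing the benzyl group. In the imidate unit, C8-O9 rises to a double bond and N4-C8 drops to a single bond. In the allyl unit, C6-C7 rises to a double bond and C7-C3 drops to a single bond.

What shape do the reacting atoms take at the saddle point? In the calculation they form a ring of six atoms, a chair.

What is new in the product? In `[O:9]=[C:8]([NH:4][CH2:3]/[CH:7]=[CH:6]\Cc1ccccc1)C(Cl)(Cl)Cl`, C8 is now an amide carbonyl carbon, and N4 bears its hydrogen and the methylene carbon C3. C6 is no longer a stereocentre: it bears one hydrogen and the benzyl group, and as drawn the double bond has the benzyl group and C3 cis.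

Counted from the reactant at its lowest located minimum: electronic energies, gas phase, geometries from B3LYP-D3(BJ)/def2-SVP throughout. 38.8 kcal/mol at M06-2X/def2-TZVP, 37.9 kcal/mol at ωB97M-V/def2-TZVP: this step's barrier moves by -0.9 kcal/mol between the two. In its class, 122 steps computed alike, the same change comes to -2.0 kcal/mol in the median and to between -3.0 kcal/mol and -1.3 kcal/mol in eight of ten: this step lies over the upper end of that span. The barrier at M06-2X/def2-TZVP with the class's median added came within 1.0 kcal/mol of the barrier at ωB97M-V/def2-TZVP in eight of ten or more of these steps: allow for as much on a next step of the class. This step's own sum, 36.8 kcal/mol, misses its barrier at ωB97M-V/def2-TZVP by 1.1 kcal/mol: more than the allowance; without the median added the miss is 0.9 kcal/mol; this step is one of the 122 steps counted.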